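`C=[C:4](C/[C:9](C)=[CH:1]/N)[O:5]N`

Start with the groups on the drawn chain. C1 carries an amino group and one hydrogen and is double-bonded to C9, which carries a methyl group and a methylene link to C4, and this end of the molecule is an enamine. C4 carries a terminal methylene by a double bond, and its oxygen, O5, carries a second amino group. The step as drawn is `C=[C:4](C/[C:9](C)=[CH:1]/N)[O:5]N>>C=[C:4]1C[C@@:9]1(C)[C@H:1](N)[O:5]N`.

A class here gathers steps in which the same bonds change; in this step a carbon-carbon bond forms, a carbon-oxygen bond forms, a carbon-oxygen bond breaks and a carbon-carbon double bond becomes a single bond; its fellow members are steps that start from one molecule, from a public data set, recomputed here. Membership goes by the changing bonds and by which of them share an atom, not by what else the molecule bears; the largest member has 10 non-hydrogen atoms.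

One open-chain molecule goes in, and one molecule comes out. The carbon-oxygen bond C4-O5 breaks, and O5 is bound to C1 through a new bond, C1-O5. A new bond, C4-C9, forms between the two carbons on either side of the methylene link, and C9-C1 drops to a single bond. The product is a methylenecyclopropane: its three-membered ring holds C4, C9 and the link carbon, with the terminal methylene on C4 outside the ring. C9 is now a quaternary ring carbon bearing the methyl group and C1. C1 is now a saturated carbon bearing hydrogen, the amino group and O5. Both C9 and C1 are stereocentres in the product as drawn.

Both barriers are electronic energies in the gas phase, counted from the minimum at the reactant end of the path, on geometries from B3LYP-D3(BJ)/def2-SVP. The barrier of this step: 81.7 kcal/mol at M06-2X/def2-TZVP; 80.2 kcal/mol at ωB97M-V/def2-TZVP; the move, -1.5 kcal/mol. In its class, 125 steps computed alike, the same change comes to -2.7 kcal/mol in the median and to between -3.8 kcal/mol and -1.8 kcal/mol in eight of ten: this step lies over the upper end of that span. Take the barrier at M06-2X/def2-TZVP of a next step computed alike and add the median of its class; the barrier at ωB97M-V/def2-TZVP should lie within 1.1 kcal/mol of that: the sum lay that near in eight of ten or more of the steps counted. If nothing is added, this step's barrier at M06-2X/def2-TZVP is 1.5 kcal/mol off the one at ωB97M-V/def2-TZVP; the sum with the median, 79.0 kcal/mol, is 1.2 kcal/mol off, outside the allowance. This step belongs to the 125 steps counted.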